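The groups on the reacting atoms can be read straight off the drawing: `[CH3:5][OH:8].C[C:3](C)=[N:7]C1CCCC1>>[CH2:5]=[O:8].C[CH:3](C)[NH:7]C1CCCC1`. As drawn, from left to right, this step is an uncatalysed transfer of two hydrogens from an alcohol to an imine. Each side holds two neutral molecules. The alcohol is methanol: C5 carries three hydrogens, H5 among them, and is bonded to O8, which carries H8. In the imine, C3 is double-bonded to N7. Two methyl groups sit on C3, and a cyclopentyl group sits on N7, a saturated ring of five carbons joined to N7 through one ring carbon. Neither C3 nor N7 carries a hydrogen in the imine. On the product side stand formaldehyde and an amine. Formaldehyde has two hydrogens on C5 and none on O8. In the amine, C3 is the central carbon of an isopropyl group, and N7 carries that group, the cyclopentyl group and the former H8. H5 passes from C5 to C3: H5-C5 breaks and H5-C3 forms. H8 passes from O8 to N7: O8-H8 breaks and H8-N7 forms. C5-O8 rises to a double bond. C3-N7 drops to a single bond. The comparison is of electronic energies in the gas phase; both levels are run on one set of geometries, from B3LYP-D3(BJ)/def2-SVP; each reaction energy is taken between the separate, relaxed molecules of the two sides. The reaction energy of this step is 0.8 kcal/mol at B3LYP-D3(BJ)/def2-SVP, 2.4 kcal/mol at ωB97M-V/def2-TZVP; that is a shift of +1.6 kcal/mol. Among the 168 steps counted for this class, shifts run from +0.2 kcal/mol to +2.8 kcal/mol in eight cases of ten, with a median of +1.7 kcal/mol; this step, one of those counted, lies inside that span. With a further step of this class in hand, its reaction energy at B3LYP-D3(BJ)/def2-SVP plus 1.7 kcal/mol stands for the one at ωB97M-V/def2-TZVP, with a margin of 1.5 kcal/mol, as far as that span reaches from the median; such a margin covers the move from one level to the other and says nothing of the error left at the second. For this step the rule yields 0.8 kcal/mol plus 1.7 kcal/mol, that is 2.5 kcal/mol; the value computed at ωB97M-V/def2-TZVP is 2.4 kcal/mol; the difference, 0.1 kcal/mol, is inside the margin.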